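`O=[C:6]=[CH:2]Br.N#Cc1cccc([CH:3]=[O:4])c1>>N#Cc1cccc([C@@H:3]2[C@H:2](Br)[C:6](=O)[O:4]2)c1`

`O=[C:6]=[CH:2]Br.FC(F)[CH:3]=[O:4]>>O=[C:6]1[C@H:2](Br)[C@H:3](C(F)F)[O:4]1`

The two reactions shown share their class: either one, taken from left to right as drawn, is a [2+2] cycloaddition of a ketene with a carbonyl compound to a beta-lactone.

The single change between the two structures: the 3-cyanophenyl member carries a 3-cyanophenyl group on C3, the difluoromethyl member a difluoromethyl group. Each left-hand side holds two molecules. One is bromoketene in both members, with C6 doubly bonded to C2 and to the ketene oxygen, and bromine on C2. The other is an aldehyde, with C3 as its carbonyl carbon and O4 as its carbonyl oxygen. Each right-hand side holds one molecule, a beta-lactone with a four-membered ring. That ring runs from C2 to C3 to O4 to C6 and back to C2. Two bonds form, C2-C3 and C6-O4, and none breaks outright. C2-C6 drops to a single bond, and C3-O4 drops to a single bond. On both sides the changed group sits directly on C3, an atom whose bonds change. In the 3-cyanophenyl member a carbon of the benzene ring is bonded to C3, and the cyano group stands at the meta position of that ring. In the difluoromethyl member the carbon bearing the two fluorines is bonded to C3.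

For both members the reaction energy is taken between the separate, relaxed molecules of the two sides, right-hand side less left-hand side; lower means more negative or less positive, and a lower member is named only where the two differ by more than 1.0 kcal/mol; gas phase and electronic energy are common to the four reaction energies; the structures of reactants and products were optimised once, at B3LYP-D3(BJ)/def2-SVP, and both levels use them. The reaction energies at B3LYP/def2-SVP are -24.9 kcal/mol (the 3-cyanophenyl member) and -33.8 kcal/mol (the difluoromethyl member); the two differ by 8.9 kcal/mol, with the difluoromethyl member the lower. At B3LYP-D3(BJ)/def2-SVP the reaction energy of the 3-cyanophenyl member is -31.6 kcal/mol and that of the difluoromethyl member -38.9 kcal/mol; the difference comes to 7.3 kcal/mol, and the lower value belongs to the difluoromethyl member. Subtracting the 3-cyanophenyl member's reaction energy from the difluoromethyl member's gives the energy of a formal exchange: the difluoromethyl member's reaction forwards, the 3-cyanophenyl member's backwards. The shifts from B3LYP/def2-SVP to B3LYP-D3(BJ)/def2-SVP are -6.7 kcal/mol (the 3-cyanophenyl member) and -5.1 kcal/mol (the difluoromethyl member): the difference goes from -8.9 kcal/mol to -7.3 kcal/mol, a change of 1.6 kcal/mol. Within the class (461 counted pairs from 357 reactions), one reaction energy shifts by 5.4 kcal/mol and a pair's difference by 0.9 kcal/mol (median sizes); in eight pairs out of ten the difference changes by 1.5 kcal/mol at most; a lower member can be named at B3LYP/def2-SVP in 396 pairs: at B3LYP-D3(BJ)/def2-SVP the same member is lower in 379, the other in none, and the call is too close in 17; that count includes this pair. Given a further pair from this class, take the difference as it stands at B3LYP/def2-SVP and use that value at B3LYP-D3(BJ)/def2-SVP: eight pairs out of ten stay within 1.5 kcal/mol; in 379 of the 396 ranked pairs the lower member stays the same; single reaction energies are shifted at least twice as much, 5.4 kcal/mol against 0.9 kcal/mol in the median; agreement between the two settings is counted; the accuracy of either level is a separate matter. Held against that rule, this pair's difference changes by 1.6 kcal/mol, outside the rule's 1.5 kcal/mol; and the difluoromethyl member keeps the lower reaction energy from B3LYP/def2-SVP to B3LYP-D3(BJ)/def2-SVP.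

How often such an estimate holds was counted on some computed cases of the class; for further cases it may hold less often.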